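`C=C/[CH:4]=[N+:3](/C)[O-:5].CCO[C:1]#[CH:8]`

A vinyl group and a hydrogen sit on C4 of the nitrone `C=C/[CH:4]=[N+:3](/C)[O-:5]`, a methyl group sits on N3, and N3 and O5 carry the formal positive and negative charges. In the alkyne `CCO[C:1]#[CH:8]`, an ethoxy group sits on C1, attached through its oxygen, and C8 is a terminal carbon with one hydrogen. The whole step is `C=C/[CH:4]=[N+:3](/C)[O-:5].CCO[C:1]#[CH:8]>>C=C[C@H:4]1[N:3](C)[O:5][CH:8]=[C:1]1OCC`. As drawn, from left to right, this step is a 1,3-dipolar cycloaddition of a nitrone to an alkyne. The product `C=C[C@@H:4]1[C:1](OCC)=[CH:8][O:5][N:3]1C` is a neutral molecule with a five-membered ring made up of C4, C1, C8, O5 and N3. Two bonds are new on the product side: C4-C1 joins the nitrone carbon to the alkyne carbon that bears the ethoxy group, and O5-C8 joins the nitrone oxygen to the alkyne carbon that bears the hydrogen. No pair of atoms is parted as drawn. C4-N3 drops to a single bond, and C1-C8, triple in the alkyne, is a double bond in the product. N3 and O5 have no formal charge in the ring. C4 has four different substituents in the product, namely hydrogen, the vinyl group, N3 and C1, and it is drawn as a stereocentre of one configuration. Both levels are run on one set of geometries, from B3LYP-D3(BJ)/def2-SVP; reaction energies are differences between the separate, relaxed molecules of the two sides; the energies are electronic, in the gas phase. This step's reaction energy is -45.5 kcal/mol at M06-2X/def2-TZVP and -49.2 kcal/mol at ωB97M-V/def2-TZVP; the shift is -3.7 kcal/mol. Within the class, over 416 counted steps, the shift has its median at -2.8 kcal/mol; -3.7 kcal/mol to -1.9 kcal/mol holds eight of ten; this step is among those counted and lies at the lower end of that span. On a further step of the class, the class's rule gives that step's reaction energy at ωB97M-V/def2-TZVP as the one at M06-2X/def2-TZVP less 2.8 kcal/mol; 0.9 kcal/mol is the margin, that span's farthest reach from its median; such a margin covers the move from one level to the other and says nothing of the error left at the second. This step by the rule: -45.5 kcal/mol less 2.8 kcal/mol comes to -48.3 kcal/mol; the calculation at ωB97M-V/def2-TZVP has -49.2 kcal/mol, 0.9 kcal/mol away, inside the margin.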